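`c1nc([CH:2]=[CH2:8])ccc1Cc1c2c(cccc2)c(c(C(=O)N[C@@H]2[C@H](CCCC2)O)c1)OC.C[CH:7]C`

In the substrate a vinyl group sits on a pyridine ring, on the ring carbon next to the ring nitrogen. C2 is the vinyl carbon bonded to that ring, and C8 is the methylene end, with two hydrogens. In the isopropyl radical the unpaired electron is drawn on C7, which bears two methyl groups. The reaction as drawn is `c1nc([CH:2]=[CH2:8])ccc1Cc1c2c(cccc2)c(c(C(=O)N[C@@H]2[C@H](CCCC2)O)c1)OC.C[CH:7]C>>c1(cc(Cc2cnc([CH:2][CH2:8][CH:7](C)C)cc2)c2ccccc2c1OC)C(=O)N[C@@H]1[C@@H](O)CCCC1`. A methylene bridge joins the pyridine ring to a naphthalene ring with a methoxy group and an amide group, and the amide nitrogen carries a cyclohexane ring with a hydroxyl group. All of this is drawn the same on both sides.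

Between the two sides C8-C7 forms, C8-C2 becomes a single bond, and the product is drawn with its unpaired electron on C2. The step is an attack of a carbon radical at the unsubstituted end of a vinyl arene.

How high is the barrier of this step? What numbers does its one saddle point carry, by kind of energy and by zero of the count?

In what comes next, values are gas-phase electronic energy, measured from the separate molecules, where nothing else is named. The neural network potential OrbMol v2 gave structures and energies.

In the calculation, the addition of C7 to C8 has a barrier that comes to 2.3 kcal/mol above the separate molecules, in electronic energy. The path was followed from one initial conformer.

What does the next kind of energy on hand say? In the treatment of low modes after Grimme, each vibration's entropy lies between that of a harmonic oscillator and that of a free rotor, the softer the vibration the closer to the rotor, while zero-point energy and enthalpy stay harmonic. The computed saddle point has a barrier that comes to 16.5 kcal/mol above the separated molecules, in free energy (298 K, 1 atm, Grimme's treatment of low modes). Free energy instead of electronic energy raises the barrier measured from the separated molecules by 14.2 kcal/mol.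

From where is the barrier counted? Two partners offer two zeros: the molecules apart, and the minimum they form together. The electronic barrier is 5.4 kcal/mol higher from the complex of both partners than from the separated molecules. The saddle point has a barrier that comes to 7.7 kcal/mol above the complex of both partners, in electronic energy. It also has a barrier that comes to 9.2 kcal/mol above the partners' complex, in free energy.

Where does the step lead? This step has a reaction energy that comes to -28.6 kcal/mol between the path's two minima (from the complex, not from the isolated molecules), in electronic energy. The potential mimics ωB97M-V in def2-TZVPD. One shift fitted to DFT on related steps raised the energy of the separated reactants by four tenths of a kcal/mol.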